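Two bonds to make in `Cl[C:2]#[N+:6][N-:5]c1ccccc1.FC(F)(F)[C:8]#[N:4]>>FC(F)(F)[c:8]1[n:5](-c2ccccc2)[n:6][c:2](Cl)[n:4]1`: C2-N4 forms between the chlorine-bearing carbon of one molecule and the cyano nitrogen of the other, and N5-C8 forms between the phenyl-bearing nitrogen and the cyano carbon; no bond breaks outright. Now what the two molecules are. One reactant is a three-atom chain of C2, N6 and N5, with a chlorine on C2 and a triple bond from C2 to N6. N6 carries the formal plus charge and has a single bond to N5. N5 carries the formal minus charge and bears the phenyl ring directly. The other reactant is trifluoroacetonitrile: C8 has a triple bond to N4 and a trifluoromethyl group as its one other neighbour, and N4 is a bare terminal nitrogen. New in the product is a five-membered ring of three nitrogens and two carbons, with C2-N6 and N4-C8, both triple in the reactants, now ring bonds. N4 stands between C2 and C8, C2 has two ring nitrogens beside its chlorine, C8 has two beside its trifluoromethyl group, and N5 has C8 as a third neighbour next to N6 and the phenyl ring.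

As drawn, this reaction is a 1,3-dipolar cycloaddition of a nitrile imine to a nitrile; a card (a summary in numbers, counted over reactions of one class) of that class is counted over 55 such reactions that we have computed ourselves; all of them pair a nitrile imine with a nitrile whose cyano group stands on a saturated carbon or an aromatic ring, a cyanoformate ester, a carbamoyl cyanide, a sulfonyl cyanide, or an N,N-disubstituted cyanamide. Electronic energies throughout, at ωB97M-V/def2-TZVP//B3LYP-D3(BJ)/def2-SVP in the gas phase; barriers are measured from the separated molecules. The card's median barrier is 5.7 kcal/mol, and eight of ten of its barriers lie between 2.1 kcal/mol and 8.5 kcal/mol. Estimating each member by the median of all the others gives a mean absolute error of 2.3 kcal/mol, and 47% of the members come out within two kcal/mol. Estimated from the other members alone, this reaction's barrier is 5.8 kcal/mol. Computed, this reaction's barrier comes to 3.2 kcal/mol. Of the card's barriers eight in ten fill a range, and this one lies inside it. 2.6 kcal/mol too high: so the estimate came out, a miss about as large as the card's mean error of 2.3 kcal/mol. At the saddle point, for C2-N4 eight of ten of the card's reactions have 1.96 Å to 2.38 Å, the card estimates 2.11 Å, and the calculation gives 2.24 Å; for N5-C8 eight of ten of the card's reactions have 2.14 Å to 2.70 Å, the card estimates 2.34 Å, and the calculation gives 2.27 Å. In the calculation the two forming bonds are equally long to within 0.03 Å; the estimate makes N5-C8 the longer.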